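`N[n:3]1[cH:5][cH:9]o[c:1]1=O`

We begin with the ring of four reacting atoms at the saddle point, C1, N3, C5 and C9, in the step `N[n:3]1[cH:5][cH:9]o[c:1]1=O>>N/[N:3]=[CH:5]/[CH:9]1O[C:1]1=O`. Let us read the drawing slowly. On the left stands a five-membered ring of N3, C5, C9, an oxygen and C1, with a carbonyl oxygen on C1 and an amino group on N3. On the right that ring has opened. N3-C1 breaks and C1-C9 forms. The ring oxygen stays bonded to C1 and to C9, so a three-membered ring closes. N3-C5 rises to a double bond, and C9-C5 drops to a single bond.

Where do our structures come from? The saddle point and the minima on both sides were optimised at B3LYP-D3(BJ)/def2-SVP, and every other level on the board today is a single point on those geometries. Three questions stand open. How high is the barrier for this step? What is the reaction energy between its two ends? And how far do these numbers differ from level to level?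

Let us fix our terms: energies are given in electronic energy at B3LYP-D3(BJ)/def2-SVP in the gas phase, unless something else is named, and a barrier is counted from the minimum at the reactant end of the path. For the climb to the saddle point, the calculation gives a barrier in electronic energy above the minimum at the reactant end of the path at B3LYP-D3(BJ)/def2-SVP in the gas phase that comes to 79.6 kcal/mol. For the whole step, we write down a 37.5 kcal/mol reaction energy in electronic energy between the minima at the two ends of the path at B3LYP-D3(BJ)/def2-SVP in the gas phase.

Now we turn to the first single point on these geometries. What is the barrier then? We write down a barrier in electronic energy above the minimum at the reactant end of the path at B3LYP/def2-SVP//B3LYP-D3(BJ)/def2-SVP in the gas phase that comes to 79.1 kcal/mol. And the reaction energy? Beside it goes a 36.4 kcal/mol reaction energy in electronic energy between the minima at the two ends of the path at B3LYP/def2-SVP//B3LYP-D3(BJ)/def2-SVP in the gas phase. At B3LYP-D3(BJ)/def2-SVP, in electronic energy, the D3(BJ) dispersion term moves the barrier, counted from the minimum at the reactant end of the path, by 0.5 kcal/mol, which counts as about the same.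

Next on the board comes another single point. What does the climb come to here? We note a barrier in electronic energy above the minimum at the reactant end of the path at M06-2X/def2-TZVP//B3LYP-D3(BJ)/def2-SVP in the gas phase that comes to 82.1 kcal/mol. The two ends of the step now stand at a 39.1 kcal/mol reaction energy in electronic energy between the minima at the two ends of the path at M06-2X/def2-TZVP//B3LYP-D3(BJ)/def2-SVP in the gas phase. Set beside our starting level, the shift reads like this: in electronic energy in the gas phase, the change from B3LYP-D3(BJ)/def2-SVP to M06-2X/def2-TZVP//B3LYP-D3(BJ)/def2-SVP raises the barrier, counted from the minimum at the reactant end of the path, by 2.5 kcal/mol.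

One single point remains, and we ask it the same two questions. For the climb, we note a barrier in electronic energy above the minimum at the reactant end of the path at ωB97M-V/def2-TZVP//B3LYP-D3(BJ)/def2-SVP in the gas phase that comes to 80.6 kcal/mol. For the two ends, we note a 37.9 kcal/mol reaction energy in electronic energy between the minima at the two ends of the path at ωB97M-V/def2-TZVP//B3LYP-D3(BJ)/def2-SVP in the gas phase. And against our starting level? In electronic energy in the gas phase, the change from B3LYP-D3(BJ)/def2-SVP to ωB97M-V/def2-TZVP//B3LYP-D3(BJ)/def2-SVP moves the barrier, counted from the minimum at the reactant end of the path, by 1.0 kcal/mol, which counts as about the same.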